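Which bonds change between the labelled atoms in `C/[N:9]=[N+:8](\C)[N-:4]C(=O)C(F)(F)F.CO/[CH:5]=[CH:7]/C>>CO[C@@H:5]1[N:9](C)[N:8](C)[N:4](C(=O)C(F)(F)F)[C@H:7]1C`, and how high is the barrier of this step?

In the azimine `C/[N:9]=[N+:8](\C)[N-:4]C(=O)C(F)(F)F`, three nitrogens form a chain. N9, at one end, bears a methyl group and is drawn with a double bond to N8. N8, the middle atom, bears a second methyl group and the formal positive charge. N4, at the other end, bears the formal negative charge and a trifluoroacetyl group, bonded through its carbonyl carbon. In the alkene `CO/[CH:5]=[CH:7]/C`, C5 and C7 are joined by the double bond, and each bears one hydrogen. C5 also bears a methoxy group, bonded through oxygen, and C7 bears a methyl group.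

As drawn, from left to right, this step is a 1,3-dipolar cycloaddition of an azimine to an alkene.

The two ends of the nitrogen chain bond to the two alkene carbons. N9-C5 forms, joining N9 to the carbon with the methoxy group. N4-C7 forms, joining N4 to the carbon with the methyl group. C5-C7 drops to a single bond, and N9-N8 drops to a single bond. N8-N4 is drawn as a single bond on both sides of the arrow. At the saddle point, the reacting atoms N9, N8, N4, C7 and C5 form a ring of five atoms, and the transition state is endo. Endo and exo go by the alkene's methyl group here, and not by its ether group.

The product `CO[C@@H:5]1[N:9](C)[N:8](C)[N:4](C(=O)C(F)(F)F)[C@H:7]1C` holds a new ring of three nitrogens and two carbons, and no atom in it bears a formal charge. In this ring, C5 bears the methoxy group and a hydrogen, C7 the methyl group and a hydrogen, N9 and N8 a methyl group each, and N4 the trifluoroacetyl group.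

Geometries from B3LYP-D3(BJ)/def2-SVP; on them electronic energies in the gas phase, barriers from the separated molecules. 4.7 kcal/mol at B3LYP-D3(BJ)/def2-SVP, 13.4 kcal/mol at ωB97M-V/def2-TZVP: this step's barrier moves by +8.7 kcal/mol between the two. For that change the class's median is +7.6 kcal/mol over 154 steps computed alike; eight of ten lie between +5.4 kcal/mol and +9.5 kcal/mol; this step lies inside that span. What to allow for on a next step of this class computed alike: 2.2 kcal/mol around the barrier at B3LYP-D3(BJ)/def2-SVP with the class's median added, as in eight of ten or more of these steps. This step's own sum, 12.3 kcal/mol, misses its barrier at ωB97M-V/def2-TZVP by 1.1 kcal/mol: within the allowance.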